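Bonds to make and break, on `C[CH2:4][CH:6]=O.O[NH2:8]>>C[CH3:4].O=[CH:6][NH:8]O`: C4-H8 and C6-N8 form, N8-H8 and C4-C6 break. In this step a carbon-hydrogen bond forms, a carbon-nitrogen bond forms, a carbon-carbon bond breaks and a hydrogen-nitrogen bond breaks; the steps of its class, steps that start from two molecules, taken from a public data set and computed anew, all share this pattern of bonds between the same elements. For the class it counts which bonds change and which of them share an atom, nothing else in the molecules; no member has more than 10 non-hydrogen atoms.

On the left stand two small molecules, propanal and hydroxylamine. Propanal is a three-carbon aldehyde: C6 is the aldehyde carbon, carrying the doubly bonded oxygen and one hydrogen, and C4 is the methylene carbon next to it, carrying two hydrogens and the methyl group. Hydroxylamine has one nitrogen, N8, carrying a hydroxyl group and two hydrogens, of which H8 is the one that moves. The two molecules trade partners: H8 goes to C4, and N8 takes the place of C4 on C6. At the saddle point the reacting atoms C4, C6, N8 and H8 form a ring of four atoms. The products are ethane and formohydroxamic acid. In ethane, C4 now bears the former H8 as its third hydrogen, beside the methyl group. In formohydroxamic acid, C6 is now a formyl carbon bound to N8, and N8 now bears one hydrogen and the hydroxyl group.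

Barriers from the separated molecules, in electronic energy, in the gas phase, on geometries optimised at B3LYP-D3(BJ)/def2-SVP. At B3LYP/def2-SVP this step's barrier is 60.3 kcal/mol, at B3LYP-D3(BJ)/def2-SVP 55.9 kcal/mol: a move by -4.4 kcal/mol. Among the 90 steps of its class computed alike the median move is -6.2 kcal/mol; between -7.7 kcal/mol and -4.5 kcal/mol lie eight of ten: this step lies over the upper end of that span. Take the barrier at B3LYP/def2-SVP of a next step computed alike and add the median of its class; the barrier at B3LYP-D3(BJ)/def2-SVP should lie within 1.7 kcal/mol of that: eight of ten or more of the counted steps lay inside. This step's own barriers, 60.3 kcal/mol at B3LYP/def2-SVP and 55.9 kcal/mol at B3LYP-D3(BJ)/def2-SVP, differ by 4.4 kcal/mol; with the median added the sum reads 54.1 kcal/mol and misses by 1.8 kcal/mol: outside the allowance. The 90 steps counted include this step.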